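How far along its path does the saddle point of this step lie, `CCC[C@H:4](C(C)C)[C:6](=O)[CH:5]=[N+:3]=[N-:8]>>CCC[C@H:4](C(C)C)[CH:5]=[C:6]=O.[N:3]#[N:8]`, and does it stand with the other steps of its kind?

Let us start with the bonds that have to change. C4-C5 has to form, while C4-C6 and C5-N3 have to break. The step drawn here, read from left to right, is a Wolff rearrangement. Now take the structures one at a time, and read each atom by its neighbours.

The reactant, `CCC[C@@H:4]([C:6](=O)[CH:5]=[N+:3]=[N-:8])C(C)C`, is a diazo ketone. Its carbonyl carbon, C6, carries the oxygen and has two carbon neighbours, C4 on one side and C5 on the other. C5 carries one hydrogen and is double-bonded to N3, and N3 is double-bonded to N8. As drawn, N3 holds a formal positive charge and N8 a formal negative one. C4 is a stereocentre, and it bears a hydrogen, a propyl chain and an isopropyl group.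

Now follow these atoms across the arrow. C4 parts from C6 and ends up bonded to C5, and it brings its hydrogen, its propyl chain and its isopropyl group with it. C5 parts from N3, and N3 leaves with N8 as a molecule of nitrogen, `[N:3]#[N:8]`. That gives two products from one reactant. In the same step, C6-C5 rises to a double bond and N3-N8 rises to a triple bond.

The other product, `CCC[C@@H:4]([CH:5]=[C:6]=O)C(C)C`, is a ketene. In it, C5 bears its hydrogen and C4, and it is double-bonded to C6. C6 is double-bonded to the oxygen as well, and these two double bonds are all that C6 has. Neither product carries a formal charge.

Look once more at C4. It is a stereocentre on both sides of the arrow, and its fourth bond runs to C6 on the left and to C5 on the right. Written with those two carbons in the same place, its sense is the same on both sides as drawn. The propyl chain and the isopropyl group come through the step just as they were drawn.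

How far a bond has come means the share that it has made of its change in Wiberg bond order between the path's two ends; energies are electronic, at B3LYP-D3(BJ)/def2-SVP, in the gas phase, counted from the minimum at the reactant end of the path. 41.7 kcal/mol is the barrier, -22.3 kcal/mol the reaction energy. The saddle point has C4-C5 at 2.24 Å (bond order 0.17), C4-C6 at 1.61 Å (bond order 0.77) and C5-N3 at 2.09 Å (bond order 0.27). The 90 steps of its class, computed alike, have a median of 40% for how far the three forming and breaking bonds have come at the saddle point, and eight of ten lie between 39% and 41%; here it is 39% on the mean: this step lies at the lower edge of that span, within a point of its end. Cut in two at their median reaction energy, -23.2 kcal/mol, these steps stand so: the more downhill half has its saddle points at a median of 40%, the other half at 40%: within a point of each other: in this class the two halves do not part; this step is of the less downhill half. Three classes, computed alike and ordered by their median reaction energies, each with that median and, behind it, the median of how far the bonds have come at its saddle points: 410 steps of the kind a 1,3-dipolar cycloaddition of a nitrile sulfide to an alkene: -33.6 kcal/mol, 27%; this step's own class, 90 steps: -23.2 kcal/mol, 40%; 408 steps of the kind a cheletropic loss of sulfur dioxide from a 3-sulfolene to a diene: +1.1 kcal/mol, 54%. In this step's class the bonds have come within one point of the class's median in eight of ten or more of the steps: so much to allow for on a next step of the class. With the geometries unchanged, a better level, ωB97M-V/def2-TZVP, gives this step a barrier of 33.5 kcal/mol and a reaction energy of -32.3 kcal/mol. At ωB97M-V/def2-TZVP the median reaction energy for this step's class would be about -33 kcal/mol in place of -23.2 kcal/mol. At ωB97M-V/def2-TZVP the median reaction energy for the 1,3-dipolar cycloaddition of a nitrile sulfide to an alkene would be about -44 kcal/mol in place of -33.6 kcal/mol. At ωB97M-V/def2-TZVP the median reaction energy for the cheletropic loss of sulfur dioxide from a 3-sulfolene to a diene would be about +14 kcal/mol in place of +1.1 kcal/mol.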